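Which bonds change in `CS[C:7]#[CH:3].C[S:9][OH:1]>>CS/[CH:7]=[CH:3]/[S@@:9](C)=[O:1]`, and how far is its barrier corrected?

Two bonds have to be made, C7-H1 and C3-S9, and one has to be broken, O1-H1. As drawn, from left to right, this step is a syn addition of a sulfenic acid to an alkyne over five centres, giving the vinyl sulfoxide. One molecule is a terminal alkyne: C7 and C3 share the triple bond, C7 carries a methylthio group and C3 carries one hydrogen. The other is the sulfenic acid, in which S9 bears a methyl group and O1, and O1 bears H1. C7-C3 drops from a triple to a double bond. In the vinyl sulfoxide, C3 bears S9 and its hydrogen, C7 bears the former H1 and the methylthio group, S9 has a double bond to O1, and the two sulfur groups stand trans across C7-C3.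

One level throughout, B3LYP-D3(BJ)/def2-SVP, gas phase, geometries and harmonic frequencies included; in this class two molecules meet at the saddle point; each barrier is taken from the separated molecules. To the electronic barrier is added the change in zero-point energy, the energy that a molecule's vibrations keep even at absolute zero. This step's correction, -0.3 kcal/mol, is the barrier with zero-point energy, 3.5 kcal/mol, less the electronic barrier, 3.8 kcal/mol. -1.3 kcal/mol is the median correction over 338 of the class's steps, and -1.6 kcal/mol to -0.7 kcal/mol holds four in five of them; the step told here lies over that range. A margin of 0.6 kcal/mol around the electronic barrier less 1.3 kcal/mol took in at least four in five of these steps: keep it for a further step. Applied here the rule yields 2.5 kcal/mol, the calculation 3.5 kcal/mol; that leaves 1.0 kcal/mol, which is outside the margin.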